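`[BH3-:3][NH3+:9].C[C:4](C)=[N:1]c1cccc(F)c1>>[BH2:3][NH2:9].C[CH:4](C)[NH:1]c1cccc(F)c1`

`[BH3-:3][NH3+:9].C[C:4](C)=[N:1]c1ccccc1F>>[BH2:3][NH2:9].C[CH:4](C)[NH:1]c1ccccc1F`

One class holds both reactions shown: taken from left to right as drawn, either one is a transfer of two hydrogens from an amine borane to an imine.

Same in both, and worth fixing in my head: the left-hand side is the amine borane, with B3 bonded to N9, plus an imine whose C4 carries two methyl groups and is double-bonded to N1, which bears a fluorinated aryl ring. The right-hand side is again two molecules: B3 and N9 now stripped of H3 and H9, and an amine in which C4 holds the former H3 and N1 holds the former H9. Bond bookkeeping, once for both reactions: H9-N1 and H3-C4 are the new bonds, H9-N9 and B3-H3 are lost, and C4-N1 drops to a single bond. The formal charges drawn on B3 and N9 are gone on the right.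

Only the fluorine's ring position differs. In the 3-fluorophenyl member, one ring carbon lies between the carbon bonded to N1 and the carbon bearing fluorine. In the 2-fluorophenyl member, those two carbons are neighbours. On both sides of each reaction, the ring sits directly on N1, an atom whose bonds change. The fluorine is further off: three carbons from N1 in the 3-fluorophenyl member, two in the 2-fluorophenyl member.

For both members the reaction energy is taken between the separate, relaxed molecules of the two sides, right-hand side less left-hand side; reaction energies are ranked with their signs, the more negative being the lower, and not ranked at 1.0 kcal/mol or less apart; in the solvent model no structure is relaxed again: reactants and products stand as optimised in the gas phase; only the medium changes; the reaction energies stay electronic and at B3LYP-D3(BJ)/def2-SVP.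

The 3-fluorophenyl member has a reaction energy of -29.6 kcal/mol in the gas phase, the 2-fluorophenyl member one of -29.1 kcal/mol: too close to call, the difference being 0.5 kcal/mol.

The 3-fluorophenyl member's reaction energy in a conductor-like polarizable continuum model of acetonitrile amounts to -18.8 kcal/mol, the 2-fluorophenyl member's to -17.7 kcal/mol, so that the 3-fluorophenyl member lies 1.1 kcal/mol lower.

Run the 2-fluorophenyl member's reaction forwards and the 3-fluorophenyl member's backwards, on paper: the energy of that exchange is the 2-fluorophenyl member's reaction energy less the 3-fluorophenyl member's.

From the gas phase to the conductor-like model of acetonitrile, +10.8 kcal/mol is the shift of the 3-fluorophenyl member's reaction energy and +11.4 kcal/mol that of the 2-fluorophenyl member's; the difference reads +0.5 kcal/mol in the gas phase and +1.1 kcal/mol in the conductor-like model of acetonitrile and so changes by 0.6 kcal/mol.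

For 151 pairs from 125 reactions of the class, the median shift of a reaction energy is 10.8 kcal/mol in size, the median change of a difference 0.5 kcal/mol; eight in ten differences change by 1.1 kcal/mol or less; a lower member can be named in the gas phase in 95 pairs: in the conductor-like model of acetonitrile the same member is lower in 91, the other in none, and the call is too close in 4; this pair was itself counted.

On a further pair from this class, the difference in the gas phase is kept as the estimate in the conductor-like model of acetonitrile, with 1.1 kcal/mol either way covering eight cases out of ten; the lower member stays the lower in 91 of 95 pairs that can be ranked; the 0.5 kcal/mol of a difference compares with 10.8 kcal/mol for a reaction energy on its own: at least double; what is measured is the change of medium, not the error of the continuum model.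

Carried over unchanged, this pair's difference would be off by 0.6 kcal/mol, within the 1.1 kcal/mol allowed; and a ranking is possible in the conductor-like model of acetonitrile (the 3-fluorophenyl member lower) but not in the gas phase.

How often such an estimate holds was counted on some computed cases of the class; for further cases it may hold less often.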